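A forecaster working blind could see the structures at both ends of the step, the bonds that change, the level of theory and the medium, and it could see no number of the calculation. The drawing in front of it was this: `CC(=O)N/[C:8](=[CH:7]\CCC[CH:3]=[CH2:9])[CH:2]=[CH2:4]>>CC(=O)N[C:8]1=[CH:2][CH2:4][CH2:9][C@@H:3]2CCC[C@@H:7]21`. The step drawn here, read from left to right, is an intramolecular Diels-Alder reaction.

The structures can be read directly. C7 is doubly bonded to C8, and C8 carries the nitrogen of the acetamido group as well as the vinyl group made of C2 and C4. C7 also carries a chain of three methylene groups that ends at C3, and C3 is doubly bonded to the terminal carbon C9. The diene runs through C4, C2, C8 and C7, and the alkene is C3 and C9. Two bonds form, C7-C3 and C4-C9. C8-C2 rises to a double bond, while C7-C8, C2-C4 and C3-C9 each drop to a single bond. The product has a six-membered ring fused to a five-membered ring.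

The forecaster reasoned that the acetamido group on C8 would release electrons into the diene and concentrate density on C7. It judged the alkene to be unactivated. The forecaster expected one concerted step with unequal progress in the two new bonds. The tether should keep C7 and C3 close from the outset, and the electronic bias should point the same way. The forecaster concluded that C7-C3 would be the shorter forming bond and that C4-C9 would be the longer one. The barrier should be that of a thermal cycloaddition with an unactivated alkene. Intramolecularity and dispersion between tether and diene should bring it down somewhat, and the cost of folding the tether into the cis geometry should push it up a little. The forecaster pictured one bond advanced and the other weakly developed, and it expected a central transition state.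

Energies are given in electronic energy at B3LYP-D3(BJ)/def2-TZVP//B3LYP-D3(BJ)/def2-SVP in the gas phase, unless something else is named, and a barrier is counted from the minimum at the reactant end of the path. How high is the climb? The calculation gives a barrier in electronic energy above the minimum at the reactant end of the path at B3LYP-D3(BJ)/def2-TZVP//B3LYP-D3(BJ)/def2-SVP in the gas phase that comes to 22.0 kcal/mol. The blind forecast of 24.0 kcal/mol for the barrier in electronic energy above the minimum at the reactant end of the path at B3LYP-D3(BJ)/def2-TZVP//B3LYP-D3(BJ)/def2-SVP in the gas phase came out 2.0 kcal/mol too high, which counts as a hit. The step as a whole comes with a -28.4 kcal/mol reaction energy in electronic energy between the minima at the two ends of the path at B3LYP-D3(BJ)/def2-TZVP//B3LYP-D3(BJ)/def2-SVP in the gas phase.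

Next come the two new bonds at the saddle point. The optimised structure has C7-C3 measuring 2.26 Å at the transition state. The forecast of 2.20 Å for C7-C3 came out 0.06 Å too short, which counts as a hit. The same structure has C4-C9 measuring 2.26 Å. The forecast of 2.40 Å for C4-C9 came out 0.14 Å too long, which counts as a hit. Set side by side, C7-C3 at the transition state, 2.26 Å, and C4-C9, 2.26 Å, are about the same. The product structure has C7-C3 measuring 1.56 Å at the product end of the path and C4-C9 measuring 1.54 Å.

The charges are IAO charges and the bond orders are of Wiberg's kind, in the IAO basis, at B3LYP-D3(BJ)/def2-SVP. In these terms the saddle point has a bond order of 0.32 for C7-C3 at the transition state and a bond order of 0.36 for C4-C9. Within the diene it has a bond order of 1.32 for C8-C2, a bond order of 1.45 for C7-C8 and a bond order of 1.53 for C2-C4. For the alkene the figure is a bond order of 1.54 for C3-C9. Counted between the two ends of the path, C7-C3 stands at 33% of its change in bond order, and C4-C9 stands at 36% of its change in bond order. On average the two forming bonds stand at 34% of their change in bond order. C4-C9 and C7-C3 are about equally far along at the transition state. The calculation also reports a synchronicity of 0.96 at the transition state. Along the path the bonds change in one stage, and along the path C4-C9 and C7-C3 change together. As for where the saddle point lies, the blind forecast that the transition state would be central does not hold: the saddle point is early. With the geometries unchanged, a better level, ωB97M-V/def2-TZVP, gives this step a reaction energy of -36.7 kcal/mol.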